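What the forecaster could see was a pair of drawn structures, the bonds that change between them, and the method to be applied; what it could not see was any energy, length or bond order from the calculation. The open-chain reactant `N/[N:5]=[CH:9]\[C:6](N)(O)[OH:1]` carries on C6 an amino group and two hydroxyl groups, one of them O1, and C6 is joined to C9, which is doubly bonded to N5. In the product `N[N:5]1[CH:9]([OH:1])[C:6]1(N)O` the atoms N5, C9 and C6 make up a three-membered ring. C6-N5 forms, C9-O1 forms, C6-O1 breaks, and C9-N5 drops to a single bond. The hydroxyl group thus moves from one carbon to its neighbour while the ring closes, all in the same step.

From these structures the forecaster reasoned that closing a small ring from an open chain should cost energy, so that the transition state would look like the product. It pictured O1 as bridging two adjacent carbon atoms, so that both partial bonds to oxygen should be stretched. The forecaster argued that the new bond to C9 should be the shorter of the two because of where it placed the transition state along the path. On the barrier, the forecaster thought that the amino and hydroxyl groups on C6 would support positive character there as O1 departs. Against this the forecaster reasoned that bending the chain into the ring, giving up the link between the imine and the terminal amino group, and a weakly nucleophilic nitrogen would all push the barrier up. Several bonds changing at once in a tight arrangement were expected to add to the cost.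

The geometry comes before the energy. At the saddle point the reacting atoms form a ring of four atoms, and the structure is characterised by a single imaginary frequency of 385i cm-1. For the migrating oxygen and its new partner, the optimised structure has C9-O1 at 1.73 Å at the transition state. On this distance, the forecast of 1.88 Å for C9-O1 is 0.15 Å longer than the calculated value and counts as a hit. The bond that the oxygen leaves starts with C6-O1 at 1.40 Å at the reactant end of the path, and the saddle point shows C6-O1 at 2.25 Å at the transition state. The forecast of 2.05 Å for C6-O1 is 0.20 Å shorter than the calculated value. The ring-closing contact is found with C6-N5 at 2.46 Å, to be set beside C6-N5 at 1.50 Å at the product end of the path.

How far each bond has come is a separate question from its length, and one convention is needed to discuss it: by bond order is meant the Wiberg bond order in the IAO basis, by charge the IAO charge, at B3LYP-D3(BJ)/def2-SVP. For the departing oxygen, C6-O1 stands at 86% of its change in bond order at the transition state. For its arrival at the neighbouring carbon, C9-O1 stands at 46% of its change in bond order, whereas C6-N5 stands at 11% of its change in bond order. The motion along the reaction coordinate can be examined in the same terms: of the stretching of the three forming and breaking bonds in the imaginary mode, C9-O1 makes up 91%. Over the whole set, on average the three forming and breaking bonds stand at 48% of their change in bond order at the transition state. As to where the saddle point lies on the path, the blind forecast that the transition state would be late does not hold: this is a central transition state.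

The energies remain, and they share one convention: unless something else is named, an energy here is an electronic energy at ωB97M-V/def2-TZVP on geometries from B3LYP-D3(BJ)/def2-SVP in the gas phase, and a barrier is counted from the minimum at the reactant end of the path. Between the two minima the calculation finds a reaction energy in electronic energy between the minima at the two ends of the path at ωB97M-V/def2-TZVP//B3LYP-D3(BJ)/def2-SVP in the gas phase that comes to 22.4 kcal/mol. The dependence of the climb on the functional can be checked on fixed geometries, where one functional yields a barrier of 71.0 kcal/mol in electronic energy above the minimum at the reactant end of the path at B3LYP-D3(BJ)/def2-SVP in the gas phase. A second functional returns a barrier of 74.0 kcal/mol in electronic energy above the minimum at the reactant end of the path at M06-2X/def2-TZVP//B3LYP-D3(BJ)/def2-SVP in the gas phase. The reference treatment of this discussion has a barrier of 72.0 kcal/mol in electronic energy above the minimum at the reactant end of the path at ωB97M-V/def2-TZVP//B3LYP-D3(BJ)/def2-SVP in the gas phase. Regarding that quantity, the blind forecast of 42.0 kcal/mol for the barrier in electronic energy above the minimum at the reactant end of the path at ωB97M-V/def2-TZVP//B3LYP-D3(BJ)/def2-SVP in the gas phase lies 30.0 kcal/mol under the calculated value.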